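As drawn in `CC(=O)[N-:7][N+:9](C)=[CH2:1].Cl[C:8]#[CH:2]>>CC(=O)[N:7]1[N:9](C)[CH2:1][CH:2]=[C:8]1Cl`, an acetyl group sits on N7 and a methyl group on the neighbouring N9, while C1 is a methylene end that carries two hydrogen atoms and is double-bonded to N9. One molecule is a three-atom chain of C1, N9 and N7, with a formal positive charge on N9 and a formal negative charge on N7, and it is neutral as a whole. The other molecule is chloroethyne, in which a triple bond joins C8, the carbon that bears the chlorine atom, to C2, the carbon that bears a hydrogen atom. Two bonds form when the molecules react. C1-C2 forms between the methylene end and the hydrogen-bearing carbon, and N7-C8 forms between the acetyl-bearing nitrogen and the chlorine-bearing carbon. C1-N9 drops to a single bond and C2-C8 drops to a double bond, and the formal charges on N7 and N9 disappear. The product holds a new ring of five atoms, closed by the two new bonds.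

A card (the numbers of one class's reactions, counted together) of this reaction's class rests on 42 reactions that we have computed ourselves; each is, as drawn, a 1,3-dipolar cycloaddition of an azomethine imine to an alkyne; without exception they pair an azomethine imine with a terminal alkyne; of each the card counts the path that bonds the substituted carbon of the alkyne to the nitrogen end of the dipole. At ωB97M-V/def2-TZVP//B3LYP-D3(BJ)/def2-SVP in the gas phase, all energies are electronic; a barrier counts from the separated molecules. On the card the middle eight tenths of the barriers run from 4.4 kcal/mol to 13.3 kcal/mol, around a median of 9.9 kcal/mol. The card checks itself: one member is left out and estimated by the median of the rest, and so each in turn; the mean miss is 2.7 kcal/mol, and for 43% of the members the estimate comes within two kcal/mol. Without this reaction in the count the card's median, its estimate, is 9.9 kcal/mol. This reaction's barrier from the calculation itself is 13.2 kcal/mol. Among the card's barriers this one lies at the upper edge of the span that holds eight of ten, within 0.1 kcal/mol of that end. The estimate missed by 3.3 kcal/mol, too low; that is larger than the card's mean error of 2.7 kcal/mol. At the saddle point, the card has C1-C2 between 2.05 Å and 2.28 Å in eight of ten reactions and estimates 2.15 Å; calculated: 2.27 Å; the card has N7-C8 between 2.39 Å and 2.62 Å in eight of ten reactions and estimates 2.50 Å; calculated: 2.40 Å.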